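Put yourself in the seat of somebody who has only the drawings. The forecaster thought at once of a ring closure between a three-atom unit and an alkene. Before we follow that thought, let us fix the names: partner A is `[CH2-:8]/[N+:9](C)=[CH:3]/C#N`, which bears C3, C8 and N9, and partner B is `[CH2:2]=[C:5](C)C(C)=O`, which bears C2 and C5. Read the drawings with me. In partner A, N9 carries a methyl group and sits between a bare methylene end, C8, and a carbon, C3, that bears the cyano group. In partner B, C5 bears both a methyl group and the acetyl group, while C2 is an unsubstituted methylene end. The product `CC(=O)[C@:5]1(C)[CH2:2][CH2:8][N:9](C)[C@H:3]1C#N` is a five-membered ring with one nitrogen in it. C3-C5 forms, and C8-C2 forms too.

How did the reasoning go from there? The forecaster reasoned that C8 should be the more nucleophilic end of partner A because it carries no stabilising group. It thought that C2 would be the open and electrophilic end of partner B. The forecaster judged C3 to be the weaker nucleophile, and it expected the two substituents on C5 to make that approach harder. One contact should therefore be tighter than the other at the saddle point, with C8-C2 expected to be the shorter distance and C3-C5 the longer one. On the barrier, the forecaster argued that the cyano group would stabilise partner A and that partner B would be only moderately activated. It concluded that the climb from the complex should be moderate rather than low. The forecaster pictured bond formation as incomplete, so the transition state was expected to be early.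

Now to the calculation, beginning with geometry. The saddle point is of the exo shape, with the acetyl carbonyl group s-cis to the reacting C2-C5 double bond. Where does the carbon with the cyano group stand? The optimised structure has C3-C5 at 2.73 Å at the transition state. The forecast of 2.70 Å for C3-C5 is 0.03 Å shorter than the calculated value and counts as a hit. And the methylene ends? Here you find C8-C2 at 2.30 Å. For this second distance, the forecast of 2.20 Å for C8-C2 is 0.10 Å shorter than the calculated value and counts as a hit.

How far have the bonds come? A word on the yardstick: the bond orders are of Wiberg's kind, in the IAO basis, at B3LYP-D3(BJ)/def2-SVP. By that yardstick, C3-C5 has covered 14% of the way to its product bond order at the transition state, and C8-C2 has covered 29% of the way to its product bond order. The two values are condensed in one figure: on average the two forming bonds stand at 21% of their change in bond order. On the position of the saddle point along the path, the blind forecast that the transition state would be early holds: the saddle point is early.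

That leaves the height. You need the convention before any energy: barriers are counted from the complex of the two partners; unless something else is named they are given in free energy (low modes after Grimme, 1 M), in the gas phase, at ωB97M-V/def2-TZVP//B3LYP-D3(BJ)/def2-SVP. What does it cost to bend the two molecules into shape, and what do they get back? In the analysis of the saddle point, the 5.4 kcal/mol of electronic energy to distort partner A, the 5.7 kcal/mol of electronic energy to distort partner B and the electronic interaction energy of -19.0 kcal/mol between them add up to the barrier of -7.9 kcal/mol in electronic energy above the separated molecules at B3LYP-D3(BJ)/def2-SVP in the gas phase. Counted from the complex, the climb comes out as a 6.4 kcal/mol barrier in free energy (low modes after Grimme, 1 M) above the complex of the two partners at ωB97M-V/def2-TZVP//B3LYP-D3(BJ)/def2-SVP in the gas phase. Set against that number, the blind forecast of 16.0 kcal/mol for the barrier in free energy (low modes after Grimme, 1 M) above the complex of the two partners at ωB97M-V/def2-TZVP//B3LYP-D3(BJ)/def2-SVP in the gas phase lies 9.6 kcal/mol over the calculated value.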